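Bonds to account for in `C=C[C:3](C(=O)OC)=[N+:8]=[N-:2].C[C:9]#[C:5]Br>>C=C[C@@:3]1(C(=O)OC)[N:8]=[N:2][C:5](Br)=[C:9]1C`: C3-C9 forms and N2-C5 forms, and those are the two new bonds. Nothing gets cut outright: C3-N8 drops to a single bond, C9-C5 drops to a double bond, and N8-N2 is drawn double on both sides.

The step drawn here, read from left to right, is a 1,3-dipolar cycloaddition of a diazo compound to an alkyne.

Now the partners, one at a time. The diazo compound `C=C[C:3](=[N+:8]=[N-:2])C(=O)OC` has its diazo unit on C3: C3 is double-bonded to N8, and N8 is double-bonded to N2. N8 carries the formal plus charge, and N2, the terminal atom of the chain, carries the formal minus charge. Besides N8, C3 bears two groups: a vinyl group and a methyl ester group, the latter attached through its carbonyl carbon. C3 has no hydrogen.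

The alkyne `C[C:9]#[C:5]Br` is short. C9 and C5 are joined by the triple bond, a methyl group sits on C9, and a bromine atom sits on C5. Neither alkyne carbon has a hydrogen.

Which end goes where can be read from the drawing: the diazo carbon C3 bonds to the methyl-bearing C9, and the terminal nitrogen N2 bonds to the bromine-bearing C5.

The product `C=C[C@@:3]1(C(=O)OC)[N:8]=[N:2][C:5](Br)=[C:9]1C` is a five-membered ring as drawn, with no formal charges left. Going round it: C3, N8, N2, C5, C9, and back to C3. C3 is now a saturated ring carbon with four different substituents, drawn with one defined configuration. It still carries the vinyl group and the methyl ester group, and the drawing leaves both of those groups untouched. N8 and N2 bear no substituents and are joined by a double bond. C5 and C9 are also joined by a double bond, with the bromine on C5 next to N2 and the methyl group on C9 next to C3.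

At the saddle point the reacting atoms form a ring of five atoms, and the ester carbonyl group is s-trans to the reacting C3-N8 double bond. The question to carry forward: how far have C3-C9 and N2-C5 come by that point?

How far a bond has come means the share that it has made of its change in Wiberg bond order between the path's two ends; energies are electronic, at B3LYP-D3(BJ)/def2-SVP, in the gas phase, counted from the complex of the two partners. 24.5 kcal/mol up to the saddle point, -34.0 kcal/mol from end to end of the path. The saddle point has C3-C9 at 2.36 Å (bond order 0.24) and N2-C5 at 2.15 Å (bond order 0.31). At the saddle point the two forming bonds have come 27% of their way on the mean; its class, 233 steps computed alike, has a median of 27%, with eight of ten from 23% to 30%: this step lies inside that span. Cut in two at their median reaction energy, -44.0 kcal/mol, these steps part so: the more downhill half has its saddle points at a median of 25%, the other half at 28%: in this class the bonds have come less far at the saddle points of the more downhill steps; this step is of the less downhill half. Its class beside two others computed alike, in the order of their median reaction energies; each gives that median and the median of how far the bonds have come at the saddle points: this step's class, 233 steps: -44.0 kcal/mol, 27%; a 1,3-dipolar cycloaddition of a diazo compound to an alkene, 657 steps: -23.3 kcal/mol, 34%; a [2+2] cycloreversion of a beta-lactone to a ketene and a carbonyl compound, 143 steps: +25.4 kcal/mol, 62%. Eight of ten or more of the steps of this step's class keep within 4 points of its median; allow for as much on a next step of the class; less far the more downhill that next step is. At the more reliable ωB97M-V/def2-TZVP the median reaction energy for the 1,3-dipolar cycloaddition of a diazo compound to an alkene would be about -31 kcal/mol in place of -23.3 kcal/mol.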